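`CC(C)(C)/[CH:7]=[CH:1]/[CH2:4][N+:5](C)(C)[O-:6]`

Two methyl groups on N5 and a tert-butyl group on C7 stand at the two ends of the reacting chain: `CC(C)(C)/[CH:7]=[CH:1]/[CH2:4][N+:5](C)(C)[O-:6]>>CC(C)(C)[C@H:7]([CH:1]=[CH2:4])[O:6][N:5](C)C`.

As drawn, from left to right, this step is a [2,3]-Meisenheimer rearrangement of an allylic amine oxide.

What is the molecule on the left? It is an overall neutral molecule with two formal charges, plus on N5 and minus on O6. O6 is bound to N5 alone. N5 is also bound to C4, a methylene carbon, and C4 is bound to C1. C1 and C7 each carry one hydrogen and share a double bond, drawn trans, with the tert-butyl group on C7 and C4 on C1.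

What is the molecule on the right? It carries no formal charge at any atom. C4 is now a terminal methylene end. C7 is a stereocentre, drawn with one configuration, and bears four different partners: one hydrogen, the tert-butyl group, C1 and O6. N5 is a neutral amine nitrogen bound to O6.

Which bonds are new on the right, and which are gone? C7-O6 forms, and C4-N5 breaks. Along the carbon chain, C1-C4 rises to a double bond, and C7-C1 drops to a single bond.

The geometries come from B3LYP-D3(BJ)/def2-SVP and stay the same at both levels; a reaction energy is the difference between the reactant and the product, each at its lowest located minimum; the comparison is of electronic energies in the gas phase.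

At B3LYP-D3(BJ)/def2-SVP this step's reaction energy is -16.0 kcal/mol; at B3LYP-D3(BJ)/def2-TZVP it is -10.7 kcal/mol; the shift is +5.3 kcal/mol.

In this class, with 33 steps counted, the shift has its median at +3.7 kcal/mol; +2.6 kcal/mol to +4.3 kcal/mol holds eight of ten; this step is among those counted and lies over that span.

As to a further step of the class, the class's rule gives its reaction energy at B3LYP-D3(BJ)/def2-TZVP as the one at B3LYP-D3(BJ)/def2-SVP plus 3.7 kcal/mol, give or take 1.1 kcal/mol (how far the span above reaches from its median); what the margin covers is the shift's spread among the counted steps, not the error of either level.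

Applied to this step, the rule turns -16.0 kcal/mol into -12.3 kcal/mol (plus 3.7 kcal/mol); at B3LYP-D3(BJ)/def2-TZVP the calculation gives -10.7 kcal/mol, 1.6 kcal/mol away, outside the margin.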